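Student: If I swap the hydroxy group on the migrating carbonyl carbon for a methyl group, what does that do to the barrier and to the transition state?

Tutor: Let us read the structures as drawn. The hydroxy member is `C[C:8](=[C:6]=O)[CH2:7][C:3](=O)O`, and it gives `C[C:8]1([C:3](=O)O)[C:6](=O)[CH2:7]1`. C8 carries a methyl group and is double-bonded to the ketene carbon C6. C7 is a methylene group between C8 and C3. C3 is a carbonyl carbon, and here it bears the hydroxy group. Comparing reactant and product, C7-C6 forms, C3-C8 forms and C7-C3 breaks. The reacting atoms make a ring of four atoms at the transition state. The methyl member, `C[C:3](=O)[CH2:7][C:8](C)=[C:6]=O`, has the same skeleton with a methyl group on C3 in place of the hydroxy group. The varied group therefore sits directly on an atom that gains one bond and gives up another.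

A forecaster who saw only the structures reasoned that the bridging carbonyl carbon must take up electron density at the transition state. It reasoned that a ketone carbonyl carbon should do this readily. The hydroxy oxygen was thought to donate its lone pair into the carbonyl group, which should make bridging harder for the acid. The forecaster argued that the acid would also give up part of that donation when the carbonyl carbon is distorted. It thought that a contact between the hydroxy hydrogen and the ketene oxygen could stabilise the acid reactant. The methyl member was expected to have the lower barrier, by a gap of a few units.

Before any number, a convention: energies are given in electronic energy at B3LYP-D3/TZVP in the gas phase, unless something else is named, and a barrier is counted from the reactant as the data set optimised it on its own. The energies are the RGD1 data set's own, at B3LYP-D3/TZVP; the set assigned each saddle point to its reaction with a trained classifier and reports no path followed from any of them at a DFT level; bond orders and charges are ours, at B3LYP-D3(BJ)/def2-SVP on the data set's geometries. On which member sits where: the blind forecast that the methyl member would have the lower barrier holds: the barrier in electronic energy at B3LYP-D3/TZVP in the gas phase (above the reactant as the data set optimised it on its own) for the hydroxy member, 79.4 kcal/mol, is higher than that for the methyl member, 70.2 kcal/mol. The calculation gives the difference directly: the barrier in electronic energy at B3LYP-D3/TZVP in the gas phase (above the reactant as the data set optimised it on its own) of the hydroxy member lies 9.2 kcal/mol above that of the methyl member. On the size of the gap: the blind forecast of 4.0 kcal/mol for the gap by which the methyl member would lie below the other, both barriers taken in electronic energy at B3LYP-D3/TZVP in the gas phase (above the reactant as the data set optimised it on its own), came out 5.2 kcal/mol too small.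

Now the two transition states. A word on terms: by bond order is meant the Wiberg bond order in the IAO basis, by charge the IAO charge, at B3LYP-D3(BJ)/def2-SVP on the data set's geometries. The group stands on C3. The charge there comes next: the charge on C3 at the transition state of the methyl member, 0.35 e, is more negative than that at the transition state of the hydroxy member, 0.48 e. For its new neighbour, the charge on C8 at the transition state of the methyl member, -0.06 e, is more negative than that at the transition state of the hydroxy member, -0.03 e. Now the bond lengths: C7-C6 at the transition state of the methyl member, 1.63 Å, is longer than that bond at the transition state of the hydroxy member, 1.58 Å. For the rest, the two members are about the same in the C3-C8 distance, the C7-C3 distance, the charge on C7 and the charge on C6, all at the transition state. Within the hydroxy member, at the transition state of the hydroxy member, C7-C6 is further along than C7-C3, and at the transition state of the hydroxy member, C7-C3 is less advanced than C3-C8. Within the methyl member, C7-C6 is further along than C7-C3 at the transition state of the methyl member, and C3-C8 is further along than C7-C3 at the transition state of the methyl member. As to position, the transition state is central in both members. Finally the product side: the reaction energy in electronic energy at B3LYP-D3/TZVP in the gas phase (between the molecules of the two sides, each as the data set optimised it on its own) for the methyl member, 18.0 kcal/mol, and that for the hydroxy member, 17.8 kcal/mol, are about the same.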